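Bonds to follow in `CC[C:6]1=[CH:5][C:4](=O)[C@H:2]1Cl>>CC/[C:6]([CH:5]=[C:4]=O)=[CH:2]/Cl` are C4-C2, C4-C5, C6-C2 and C5-C6.

The step drawn here, read from left to right, is an electrocyclic ring opening of a cyclobutenone to a vinylketene.

C4-C2 breaks, C4-C5 rises to a double bond, C6-C2 rises to a double bond, and C5-C6 drops to a single bond. The molecule on the left is a four-membered carbon ring with a ketone group and one double bond in the ring. The molecule on the right is an open chain: C4 bears the oxygen of a ketene unit, C5 is the other carbon of that unit, and C5 is attached to C6 of an alkene whose second carbon is C2. Each of the two new double bonds joins atoms already bonded on the left, so no new connection between atoms appears. An ethyl group sits on C6, and chlorine and one hydrogen sit on C2. C2 is a stereocentre on the left; on the right, the C6-C2 double bond is drawn with chlorine trans to the ethyl group.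

Throughout this class one molecule becomes another; for both reaction energies the reactant side's energy is taken off the product side's: a difference between the reactant and the product, each at its lowest located minimum; geometries, harmonic frequencies and energies are all computed at B3LYP-D3(BJ)/def2-SVP in the gas phase. This step has an electronic reaction energy of -3.4 kcal/mol; with zero-point energy it stands at -4.1 kcal/mol: a correction of -0.7 kcal/mol. The correction is a change in zero-point energy, the energy that every vibration keeps even at absolute zero: no molecule is gained or lost here, so the correction reflects stiffer or softer vibrations, not more or fewer of them. Class aside, over 14,077 computed steps in which one molecule becomes another, none larger than 26 non-hydrogen atoms, around a median of 0.0 kcal/mol, four in five of the corrections lie from -0.9 kcal/mol to +1.8 kcal/mol; for a step whose class is not counted, that gives: the electronic reaction energy as it stands, margin 1.8 kcal/mol. For the 919 steps counted in this class alone the correction has a median of -1.0 kcal/mol and spans -1.3 kcal/mol to -0.6 kcal/mol in four cases of five; the step told here stands inside that range. For a further step of the class: take 1.0 kcal/mol off its electronic reaction energy to obtain the one with zero-point energy; margin 0.4 kcal/mol (how far that range reaches from its median); neither margin says how accurate a reaction energy is at this level: each measures the spread of the correction. This step by the coarser rule: -3.4 kcal/mol unchanged, against -4.1 kcal/mol from the calculation, a gap of 0.7 kcal/mol, inside that rule's margin of 1.8 kcal/mol. The class's rule on this step: -3.4 kcal/mol less 1.0 kcal/mol gives -4.4 kcal/mol, 0.3 kcal/mol from the computed -4.1 kcal/mol, inside the class's margin of 0.4 kcal/mol; here the class's rule comes nearer.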